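Notes to self on this step: `O=C1N(C2CCCCC2)C(=O)[C@@]2(CC(c3ccccc3O)=NCC[N:6]2CCC[CH2:9][Br:4])N1C1CCCCC1>>O=C1N(C2CCCCC2)C(=O)[C@@]2(CC(c3ccccc3O)=NCC[N+:6]23CCC[CH2:9]3)N1C1CCCCC1.[Br-:4]`.

The forecaster reasoned that two neutral groups would become a separated cation and anion, and that only their electrostatic attraction would stabilise the growing charge. As drawn, the step is a cyclisation in which an amine expels bromide from its own chain.

Reading the drawing: in the reactant, N6 carries a chain of four carbons, and C9 at the far end of that chain is bonded to Br4. N6-C9 forms and C9-Br4 breaks. The product carries a new five-membered ring and a formal positive charge, with bromide as a separate ion.

The forecaster expected N6 to attack C9 from the back side. It thought the short tether would bend that approach away from a straight line. The forecaster judged N6 to be a poor nucleophile for an amine. It reasoned that the neighbouring hydantoin ring would withdraw electron density from N6. It also thought the medium ring around N6 would hem in the lone pair. A further cost was expected from making a quaternary centre next to a quaternary carbon. These effects should raise the barrier. The forecaster reasoned that the good leaving ability of bromide and the polarisability of the large molecule would lower it somewhat. The forecaster pictured a transition state with the carbon-bromine bond stretched and the new nitrogen-carbon bond fairly short. It guessed one value for the barrier and one length for each of the two bonds.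

Both energies and geometries were obtained with OrbMol v2 (a neural network potential). For the energies below, numbers mean gas-phase electronic energy, measured from the minimum at the start of the path, if nothing else is said.

The step faces a barrier of 32.0 kcal/mol. The blind forecast of 28.0 kcal/mol for the barrier was 4.0 kcal/mol too low. For the step as a whole there is a reaction energy that comes to 19.9 kcal/mol between the two end minima, where the products lie together as an ion pair. The path began from one starting conformer.

Now the geometry, with the two reference lengths set side by side: the computation returns C9-Br4 of length 1.95 Å at the start of the path and N6-C9 at 1.53 Å at the product end of the path. Wiberg bond orders were computed with GFN2-xTB. The saddle point carries an N6-C9 bond order of 0.37 at the transition state and a C9-Br4 bond order of 0.50.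

For the new bond, the computed structure shows N6-C9 measuring 1.98 Å at the saddle. The forecast of 2.05 Å for N6-C9 lay 0.07 Å too long. For the breaking bond, the same structure has a C9-Br4 separation of 2.57 Å in the transition structure. The forecast of 2.65 Å for C9-Br4 lay 0.08 Å too long. The potential approximates ωB97M-V with def2-TZVPD. The uphill reaction energy belongs to the gas phase. A polar solvent stabilises the ammonium and bromide ions, and there such a ring closure runs downhill.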